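`CC(C)(C)[C:9]1=[CH:2][C@H:7](C)[S:3](=O)(=O)[CH2:8]1`

Start with what the drawing gives. A tert-butyl group sits on C9 and a methyl group on C7, and C7 is a stereocentre. S3 carries two oxygens and is bonded to C7 and to the methylene carbon C8. C2 carries one hydrogen, stands between C7 and C9, and is joined to C9 by the double bond. The starting material has a ring of five atoms. The reaction as drawn is `CC(C)(C)[C:9]1=[CH:2][C@H:7](C)[S:3](=O)(=O)[CH2:8]1>>CC(C)(C)[C:9](/[CH:2]=[CH:7]/C)=[CH2:8].O=[S:3]=O`. As drawn, from left to right, this step is a cheletropic loss of sulfur dioxide from a 3-sulfolene to a diene. Across the arrow, C7-S3 breaks, C8-S3 breaks, C2-C9 drops to a single bond, and C7-C2 and C9-C8 each rise to a double bond. Sulfur dioxide leaves and an open-chain diene remains.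

How high is the barrier to that change? From what starting point is it counted? How far does the figure move when the method or the surrounding medium changes?

To keep the books straight, barriers are counted from the reactant at its lowest located minimum; unless something else is named they are given in electronic energy, in the gas phase, at ωB97M-V/def2-TZVP//B3LYP-D3(BJ)/def2-SVP. On that count the step has a barrier of 34.4 kcal/mol in electronic energy above the reactant at its lowest located minimum at ωB97M-V/def2-TZVP//B3LYP-D3(BJ)/def2-SVP in the gas phase.

Only one molecule stands on the left of the arrow, so the count starts from that molecule. The minimum at the reactant end of the path is a starting point of its own, and from it the calculation finds a barrier of 34.4 kcal/mol in electronic energy above the minimum at the reactant end of the path at ωB97M-V/def2-TZVP//B3LYP-D3(BJ)/def2-SVP in the gas phase.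

Now the method. Keep the geometries and change only the energy calculation: the barrier in electronic energy above the reactant at its lowest located minimum in the gas phase, always with the saddle point and the minima on both sides as optimised at B3LYP-D3(BJ)/def2-SVP, comes to 20.5 kcal/mol at B3LYP-D3(BJ)/def2-SVP, 23.0 kcal/mol at B3LYP-D3(BJ)/6-31G(d), 29.1 kcal/mol at M06-2X/6-311+G(d,p) and 34.4 kcal/mol at ωB97M-V/def2-TZVP. Set against the method that made the geometries, going from B3LYP-D3(BJ)/def2-SVP to B3LYP-D3(BJ)/6-31G(d)//B3LYP-D3(BJ)/def2-SVP, in electronic energy in the gas phase, raises the barrier, counted from the reactant at its lowest located minimum, by 2.4 kcal/mol. Likewise, going from B3LYP-D3(BJ)/def2-SVP to M06-2X/6-311+G(d,p)//B3LYP-D3(BJ)/def2-SVP, in electronic energy in the gas phase, raises the barrier, counted from the reactant at its lowest located minimum, by 8.6 kcal/mol.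

Solvent comes last: going from the gas phase to a conductor-like polarizable continuum model of acetonitrile at B3LYP-D3(BJ)/def2-SVP, in electronic energy, moves the barrier, counted from the reactant at its lowest located minimum, by 0.7 kcal/mol, which counts as about the same, and going from the gas phase to the SMD (solvation model based on density) continuum model of acetonitrile at B3LYP-D3(BJ)/def2-SVP, in electronic energy, moves the barrier, counted from the reactant at its lowest located minimum, by 0.7 kcal/mol, which counts as about the same. For the second solvent, going from the gas phase to a conductor-like polarizable continuum model of toluene at B3LYP-D3(BJ)/def2-SVP, in electronic energy, moves the barrier, counted from the reactant at its lowest located minimum, by 0.5 kcal/mol, which counts as about the same, and going from the gas phase to the SMD (solvation model based on density) continuum model of toluene at B3LYP-D3(BJ)/def2-SVP, in electronic energy, moves the barrier, counted from the reactant at its lowest located minimum, by 0.5 kcal/mol, which counts as about the same.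

Where does the step lead? The path closes with a reaction energy in electronic energy between the minima at the two ends of the path at B3LYP-D3(BJ)/def2-SVP in the gas phase that comes to 3.4 kcal/mol. The step also shows a reaction energy in electronic energy between the minima at the two ends of the path at ωB97M-V/def2-TZVP//B3LYP-D3(BJ)/def2-SVP in the gas phase that comes to 16.3 kcal/mol.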